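Start with the groups in `CC(C)[c:7]1[n:9][n:4](C)[c:6](=O)[o:3]1`: an isopropyl group sits on C7, a methyl group sits on N4, and C6 bears a carbonyl oxygen outside the ring. The step as drawn: `CC(C)[c:7]1[n:9][n:4](C)[c:6](=O)[o:3]1>>CC(C)[C:7]#[N+:9][N-:4]C.O=[C:6]=[O:3]`. The step drawn here, read from left to right, is a loss of carbon dioxide from a 1,3,4-oxadiazol-2(3H)-one to a nitrile imine.

The reactant is one ring of five atoms: two carbons, two nitrogens and one oxygen, with no formal charge anywhere. In that ring, O3 bridges C6 and C7, while the neighbouring pair N4 and N9 completes the link between the same two carbons. Two bonds break: C7-O3 and N4-C6. No new bond joins atoms that were apart in the reactant. The nitrogen product `C[N-:4][N+:9]#[C:7]C(C)C` is an open chain, with C7-N9 drawn as a triple bond. N9 carries a formal plus charge and N4 a formal minus charge. In this chain C7 has two neighbours, N9 and the isopropyl carbon, and N4 has two, N9 and the methyl carbon. The second product `O=[C:6]=[O:3]` is a linear three-atom molecule with C6 at its centre, between O3 and the former carbonyl oxygen. C6-O3 rises to a double bond.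

One set of geometries, optimised at B3LYP-D3(BJ)/def2-SVP, serves both levels; a reaction energy is the difference between the separate, relaxed molecules of the two sides; all energies are electronic energies in the gas phase. At B3LYP-D3(BJ)/def2-SVP this step's reaction energy is 50.6 kcal/mol; at B3LYP-D3(BJ)/def2-TZVP it is 42.8 kcal/mol: the reaction energy shifts by -7.8 kcal/mol. Within the class, over 111 counted steps, the median shift is -7.5 kcal/mol, with eight of ten between -7.9 kcal/mol and -6.9 kcal/mol; among those counted, this step lies inside that span. On a further step of the class, its reaction energy at B3LYP-D3(BJ)/def2-SVP less 7.5 kcal/mol stands for the one at B3LYP-D3(BJ)/def2-TZVP, give or take 0.6 kcal/mol, that span's farthest reach from its median; that margin is on the change of level alone. Worked on this step, 50.6 kcal/mol less 7.5 kcal/mol makes 43.1 kcal/mol; at B3LYP-D3(BJ)/def2-TZVP the calculation gives 42.8 kcal/mol, 0.3 kcal/mol away, inside the margin.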